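A: Start with the lactone `C[C@@H:8]1[O:5][C:6](=O)[CH2:7][CH:3]=[C:1]1c1cc(F)cc(F)c1`. It is a six-membered ring. Going round it we meet C8, O5, C6, C7, C3 and C1. C8 carries a methyl group and is bonded to the ring oxygen O5. C1 carries the difluorophenyl group and is double-bonded to C3. C6 is the carbonyl carbon, and C7 is the methylene group beside it.

B: Which bonds have to change?

A: C7-C6 breaks and C8-O5 breaks, and carbon dioxide leaves. C7-C3 rises to a double bond, C1-C8 rises to a double bond, and C3-C1 drops to a single bond. O5-C6 gains double-bond character.

B: Then where is the fork, if both paths change those same bonds?

A: It lies in the geometry of the new alkene. The Z-alkene path ends in `[CH2:7]=[CH:3]/[C:1](=[CH:8]/C)c1cc(F)cc(F)c1`, and the E-alkene path ends in `[CH2:7]=[CH:3]/[C:1](=[CH:8]\C)c1cc(F)cc(F)c1`. The methyl group and the difluorophenyl group are cis across C1-C8 in the Z-alkene and trans across it in the E-alkene.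

B: What would one expect from the structures alone?

A: The forecaster reasoned that the methyl group on C8 would stand pseudo-axial and away from the plane of the aryl ring. It reasoned that this placement would lead to the E-alkene. The forecaster expected that the Z-alkene path would bring the methyl group close to an ortho hydrogen of the aryl ring as C1-C8 took on double-bond character. The forecaster expected that the E-alkene path would have the lower barrier. It also guessed a size for the gap between the two barriers. Now the energies: the level is ωB97M-V/def2-TZVP//B3LYP-D3(BJ)/def2-SVP in the gas phase and the energies are given in electronic energy, unless something else is named; a barrier is counted from the reactant at its lowest located minimum. For the two barriers, the blind forecast that the E-alkene path would have the lower barrier does not hold: the barrier in electronic energy above the reactant at its lowest located minimum at ωB97M-V/def2-TZVP//B3LYP-D3(BJ)/def2-SVP in the gas phase on the Z-alkene path, 43.4 kcal/mol, is lower than that on the E-alkene path, 50.5 kcal/mol. The blind forecast of 2.0 kcal/mol for the gap by which the E-alkene path would lie below the other, both barriers taken in electronic energy above the reactant at its lowest located minimum at ωB97M-V/def2-TZVP//B3LYP-D3(BJ)/def2-SVP in the gas phase, came out 9.1 kcal/mol too large.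

B: How do the two paths stand side by side?

A: The barrier in electronic energy above the reactant at its lowest located minimum at ωB97M-V/def2-TZVP//B3LYP-D3(BJ)/def2-SVP in the gas phase of the Z-alkene path lies 7.1 kcal/mol below that of the E-alkene path. The Z-alkene path is favoured over the E-alkene path, of the paths computed.

B: What do the two transition states look like?

A: For the bonds and atoms, the bond orders are of Wiberg's kind, in the IAO basis and the charges are IAO charges, at B3LYP-D3(BJ)/def2-SVP. The transition state is central in both paths. Within the pair of breaking bonds, at the Z-alkene transition state, C7-C6 is less advanced than C8-O5. The second path shows the same picture: at the E-alkene transition state, C7-C6 is less advanced than C8-O5.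

B: And the progress and the charges, path against path?

A: The two paths are about the same in the mean share of their change in bond order that the two breaking bonds have made, the charge on C7, the charge on C8, the charge on O5 and the charge on C6, all at the transition state. The two transition states part in how evenly the bonds change: the synchronicity at the E-alkene transition state, 0.72, is larger than that at the Z-alkene transition state, 0.65.

B: What about the two ends of the reaction, the lactone and the separated products?

A: The reaction energy in electronic energy between the separate, relaxed molecules of the two sides at ωB97M-V/def2-TZVP//B3LYP-D3(BJ)/def2-SVP in the gas phase on the Z-alkene path, 3.4 kcal/mol, is lower than that on the E-alkene path, 4.8 kcal/mol.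

B: How do the barriers look at the level of the geometries?

A: The barrier in electronic energy above the reactant at its lowest located minimum at B3LYP-D3(BJ)/def2-SVP in the gas phase on the Z-alkene path, 38.4 kcal/mol, is lower than that on the E-alkene path, 44.6 kcal/mol.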